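What barrier and what transition state belong to the step `C1CC1[CH2:6][OH:8].COC[C:4](C)=[O:3]>>C1CC1[CH:6]=[O:8].COC[C@@H:4](C)[OH:3]`?

On seeing the structures, the forecaster pictured H6 leaving C6 as a hydride-like hydrogen bound for C4, while H8 would move from O8 to O3 in one concerted motion. The forecaster reasoned that no metal or acid would hold the two oxygens together, so the whole burden of polarising the carbonyl would rest on the proton transfer. The forecaster thought the cyclopropyl ring on C6 should ease the departure of H6. The methoxymethyl group on C4 should make that carbon somewhat more willing to accept it, and the methyl group there should slightly disfavour that. These groups were thought to change matters only modestly. It guessed one value for the barrier above the complex of the two molecules. The forecaster judged that turning a primary alcohol and a ketone into an aldehyde and a secondary alcohol would be close to thermoneutral, so the transition state should sit near the middle of the path. The forecaster expected the proton bridge between the oxygens to be more compact than the hydride transfer, and it guessed a length for each of H6-C4 and H8-O3.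

Now the calculation, beginning with the structures. As drawn, from left to right, this step is an uncatalysed transfer of two hydrogens from an alcohol to a carbonyl group. Partner A is `[OH:8][CH2:6]C1CC1`, which bears C6, H8, O8 and H6, and partner B is `COC[C:4](C)=[O:3]`, which bears O3 and C4. In the drawing, H6-C4 and H8-O3 are the new bonds and H6-C6 and O8-H8 are the bonds that break, while C6-O8 rises to a double bond and C4-O3 drops to a single bond.

In the calculation the path has a single stage, and the saddle point on it has a single imaginary frequency of 1461i cm-1. The bonds that break start from H6-C6 measuring 1.11 Å at the reactant end of the path and O8-H8 measuring 0.98 Å. At the saddle point the same pair stands at H6-C6 measuring 1.33 Å at the transition state and O8-H8 measuring 1.18 Å. The hydrogen arriving at carbon gives H6-C4 measuring 1.34 Å. The forecast of 1.40 Å for H6-C4 was 0.06 Å too long, which counts as a hit. On the oxygen side the optimised structure has H8-O3 measuring 1.20 Å. The forecast of 1.15 Å for H8-O3 was 0.05 Å too short, which counts as a hit.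

How far has each bond come at that point? The bond orders are of Wiberg's kind, in the IAO basis and the charges are IAO charges, at B3LYP-D3(BJ)/def2-SVP. The bond order of H6-C4 at the transition state, 0.45, and that of H8-O3, 0.43, are about the same, and the bond order of H6-C6 at the transition state, 0.47, and that of O8-H8, 0.45, are about the same. The two carbon-oxygen bonds appear as C6-O8 with a bond order of 1.29 at the transition state and C4-O3 with a bond order of 1.29. On average the four forming and breaking bonds stand at 48% of their change in bond order, and at the transition state, H6-C4, H8-O3, H6-C6 and O8-H8 are about equally far along. The blind forecast that the transition state would be central holds: this is a central transition state.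

Charge moves between the molecules as well: partner A has given up 0.21 e of charge at the transition state, and partner B has taken up 0.21 e of charge at the transition state. Partner A brings the HOMO of partner A at -7.2 eV at B3LYP-D3(BJ)/def2-SVP, and partner B brings the LUMO of partner B at -0.5 eV at B3LYP-D3(BJ)/def2-SVP. For the two orbital pairings, the gap from the HOMO of partner A to the LUMO of partner B at B3LYP-D3(BJ)/def2-SVP, 6.7 eV, is smaller than the gap from the HOMO of partner B to the LUMO of partner A at B3LYP-D3(BJ)/def2-SVP, 8.2 eV.

What remains is the energy. Here the level is M06-2X/def2-TZVP//B3LYP-D3(BJ)/def2-SVP in the gas phase, energies are told in electronic energy and a barrier is measured from the complex of the two partners, save where something else is named. The electronic distortion energy of partner A at B3LYP-D3(BJ)/def2-SVP in the gas phase, 46.8 kcal/mol, is larger than that of partner B, 16.3 kcal/mol. Against that cost stands an electronic interaction energy of -44.5 kcal/mol between the two distorted partners at the transition state at B3LYP-D3(BJ)/def2-SVP in the gas phase. Between the two ends of the step lies a reaction energy of -0.8 kcal/mol in electronic energy between the minima at the two ends of the path at M06-2X/def2-TZVP//B3LYP-D3(BJ)/def2-SVP in the gas phase. One figure for the climb is a barrier of 18.7 kcal/mol in electronic energy above the separated molecules at B3LYP-D3(BJ)/def2-SVP in the gas phase. The figure that answers the question is a barrier of 32.9 kcal/mol in electronic energy above the complex of the two partners at M06-2X/def2-TZVP//B3LYP-D3(BJ)/def2-SVP in the gas phase. The blind forecast of 40.0 kcal/mol for the barrier in electronic energy above the complex of the two partners at M06-2X/def2-TZVP//B3LYP-D3(BJ)/def2-SVP in the gas phase was 7.1 kcal/mol too high.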